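`[c:8]1([c:7]([c:6](C)ccc1)-[c:4]1[c:2]([O:1]C)ccc(COc2ccc3c(c2)OC[C@@H]3CC(=O)O)[cH:3]1)[CH3:5]`

Two six-membered aromatic rings are joined by the single bond C4-C7 in case A, `[c:8]1([c:7]([c:6](C)ccc1)-[c:4]1[c:2]([O:1]C)ccc(COc2ccc3c(c2)OC[C@@H]3CC(=O)O)[cH:3]1)[CH3:5]`. One of these rings also carries, through a methylene and ether link, a benzene ring fused to a five-membered oxygen ring, and that oxygen ring holds an acetic acid side chain. In case B, `c1c(O)ccc2c1o[c:10](=[O:16])[c:12]([c:13]2C)-[c:14]1[c:15](cc(O)c[cH:11]1)[CH3:9]`, the single bond C14-C12 joins a benzene ring, with a hydroxyl group opposite C14, to the oxygen-containing six-membered ring of a fused pair; the benzene half of that pair bears a second hydroxyl group. Each shows the passage of two linked aromatic rings through one plane. Every structure and energy below has a single origin. The origin of both geometries and energies is a neural network potential, OrbMol v2.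

The answer starts by reading the atoms around each axis from the drawing. Of the four atoms beside the axis of case A, C2 bears a methoxy group, C3 bears a hydrogen, C6 bears a methyl group and C8 bears a methyl group. Around C14-C12 of case B, C15 bears a methyl group, C11 bears a hydrogen, C13 bears a methyl group and C10 bears a carbonyl oxygen. Each axis therefore has a single hydrogen and three groups around it. The direction in which the rings turn fixes which pairs meet on the way through. At the transition state C2 of case A faces C8 and C3 faces C6. Going through the plane brings C15 of case B past C10 and C11 past C13. On one edge the two molecules are alike, with a hydrogen-bearing carbon meeting a methyl-bearing carbon. On the other edge they differ: a methoxy-bearing carbon meets a methyl-bearing carbon in case A, whereas a methyl-bearing carbon meets a carbonyl carbon in case B. Which crossing then demands the greater energy?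

The potential stands in for ωB97M-V in def2-TZVPD. Case A is taken first. The zero is the starting minimum, in gas-phase electronic energy. Its crossing goes over a saddle point 33.4 kcal/mol above the start for case A. Each barrier comes from one starting conformer only. The angle about the joining bond traces the path. The twist about C4-C7 of case A reads 6° at the transition state, against about 75° at the start and about 75° at the end. Where C2 of case A passes C8, O1···H5 closes to 2.30 Å at the saddle. The end of case A lies at 0.0 kcal/mol against the start, which counts as level.

Case B follows the same course. Its passage demands a saddle point 24.0 kcal/mol above the start for case B. The angle between the two ring planes of case B goes from about 70° at the start to 5° at the saddle and to about 70° at the end. Where C15 of case B passes C10, the nearest approach is H9···O16 at 2.24 Å. The end minus the start of case B comes to 0.0 kcal/mol, and the two count as level.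

The two crossings can now be set side by side. Case A has the higher barrier, 9.4 kcal/mol above that of case B. Case A carries its long ether side chain, and case B its fused ring pair. These molecules differ in more than the groups next to the axis. One last remark concerns the route. Each molecule has a single computed saddle point here, and more may exist.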